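Look at the groups on the reacting atoms in `C=C[C:1]#[N+:9][O-:7].C/[N:3]=[CH:2]/CC(F)(F)F>>C=C[C:1]1=[N:9][O:7][C@@H:2](CC(F)(F)F)[N:3]1C`: a vinyl group on C1, a methyl group on N3, and on C2 a hydrogen and a methylene carrying a trifluoromethyl group. As drawn, from left to right, this step is a 1,3-dipolar cycloaddition of a nitrile oxide to an imine. What is the molecule on the left? It is a chain of three atoms, C1, N9 and O7, with a triple bond between C1 and N9, a formal plus charge on N9 and a formal minus charge on O7. And the one on the right? You see a carbon-nitrogen double bond between N3 and C2. Which atoms pair up? Two bonds form, C1-N3 and O7-C2, with each end of the chain taking one atom of that double bond. N3-C2 drops to a single bond, and C1-N9 is drawn as a double bond in the product, where N9 and O7 carry no formal charge. What do you have on the right of the arrow? You have a ring of five atoms, in the order C1, N9, O7, C2, N3, and C2 is a stereocentre, drawn with one configuration. A solvent model enters by single points alone, on the geometries optimised in the gas phase; the level is B3LYP-D3(BJ)/def2-SVP throughout, and the kind of energy is electronic; barriers are heights above the separated molecules. From the gas phase to a conductor-like polarizable continuum model of toluene this step's barrier goes from 4.6 kcal/mol to 5.7 kcal/mol, and the shift is +1.1 kcal/mol. Across the 73 steps counted in this class, the median shift of the barrier is +1.1 kcal/mol; eight of ten lie between +0.4 kcal/mol and +1.7 kcal/mol; this step, itself counted, lies within that span. With a further step of the class in view, the class's rule gives that step's barrier in the conductor-like model of toluene as the one in the gas phase plus 1.1 kcal/mol; the margin on that is 0.7 kcal/mol (so far does the span reach from its median); what the margin covers is the shift's spread among the counted steps, not a model's error; with 0.7 kcal/mol of margin on 1.1 kcal/mol, eight cases of ten share the sign of the shift, while its size runs from +0.4 kcal/mol to +1.7 kcal/mol. Put to this step, the rule gives 4.6 kcal/mol plus 1.1 kcal/mol, or 5.7 kcal/mol: to the tenth the barrier computed in the conductor-like model of toluene; had nothing been added, 1.1 kcal/mol would lie between the two.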